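`C[S@@+:7]([CH2:8][CH:9]=[CH2:5])[CH-:3]c1cccc(C#N)c1>>C[S:7][C@@H:3](c1cccc(C#N)c1)[CH2:5][CH:9]=[CH2:8]`

`CN(C)C(=O)[CH-:3][S@+:7](C)[CH2:8][CH:9]=[CH2:5]>>CN(C)C(=O)[C@H:3]([CH2:5][CH:9]=[CH2:8])[S:7]C`

The two reactions shown share their class: either one, taken from left to right as drawn, is a [2,3]-sigmatropic rearrangement of an allylic sulfonium or ammonium ylide.

The single change between the two structures is the group on C3: a 3-cyanophenyl ring in the 3-cyanophenyl member, and a dimethylcarbamoyl group, bonded through its carbonyl carbon, in the dimethylcarbamoyl member. On the left-hand side of each reaction stands the ylide. S7 carries a formal plus charge and three carbon groups: a methyl, the allyl chain C8-C9-C5 with its double bond between C9 and C5, and C3. C3 carries the formal minus charge, one hydrogen and the varied group. On the right-hand side stands a neutral sulfide with no formal charges. In both members the bond C5-C3 forms and C8-S7 breaks. C5-C9 drops to a single bond and C9-C8 rises to a double bond, which leaves C8 as the methylene end of a terminal alkene. The varied group sits directly on C3 on both sides, on an atom whose bonds change. In the 3-cyanophenyl member a ring carbon is bonded to C3, and the cyano group stands two ring bonds from that carbon. In the dimethylcarbamoyl member the carbonyl carbon is bonded to C3, and the nitrogen with its two methyls stands one bond further off.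

One definition serves both members: right-hand side less left-hand side, taken between the reactant and the product, each at its lowest located minimum; reaction energies are ranked with their signs, the more negative being the lower, and not ranked at 1.0 kcal/mol or less apart; what is compared throughout is the electronic reaction energy at B3LYP-D3(BJ)/def2-SVP; in the solvent model no structure is relaxed again: reactants and products stand as optimised in the gas phase.

The 3-cyanophenyl member's reaction energy in the gas phase amounts to -47.7 kcal/mol, the dimethylcarbamoyl member's to -39.0 kcal/mol: the 3-cyanophenyl member is lower in reaction energy by 8.7 kcal/mol.

In a conductor-like polarizable continuum model of toluene the 3-cyanophenyl member shows a reaction energy of -46.0 kcal/mol, the dimethylcarbamoyl member one of -38.7 kcal/mol; the difference comes to 7.3 kcal/mol, and the lower value belongs to the 3-cyanophenyl member.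

Subtracting the 3-cyanophenyl member's reaction energy from the dimethylcarbamoyl member's gives the energy of a formal exchange: the dimethylcarbamoyl member's reaction forwards, the 3-cyanophenyl member's backwards.

On going from the gas phase to the conductor-like model of toluene the reaction energy of the 3-cyanophenyl member shifts by +1.7 kcal/mol, the one of the dimethylcarbamoyl member by +0.3 kcal/mol; that takes the difference from +8.7 kcal/mol to +7.3 kcal/mol: a change of 1.4 kcal/mol.

The count for this class covers 32 pairs built from 41 reactions: one reaction energy shifts by 0.7 kcal/mol and a pair's difference by 0.3 kcal/mol (median sizes); in eight pairs out of ten the difference changes by 1.4 kcal/mol at most; of 12 pairs with a lower member in the gas phase, that member is still the lower in the conductor-like model of toluene in 12, the other one in none, and the call is too close in none; this pair was itself counted for the class.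

In the case of one more pair from this class, estimate the difference in the conductor-like model of toluene by the one in the gas phase; eight times out of ten the two lie within 1.4 kcal/mol; the lower member stays the lower in 12 of 12 pairs that can be ranked; for a single reaction energy the median shift is 0.7 kcal/mol: at least twice a difference's 0.3 kcal/mol; what is measured is the change of medium, not the error of the continuum model.

This pair: a change of 1.4 kcal/mol in the difference, within the 1.4 kcal/mol that covers eight pairs in ten; the ranking is the same both times: the 3-cyanophenyl member lies lower in the gas phase and in the conductor-like model of toluene.

How often such an estimate holds was counted on some computed cases of the class; for further cases it may hold less often.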